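As drawn, the reactant `[H]/[C-:1]=C(\N)[N+:6](=C)[CH3:4]` carries a formal negative charge on C1 and a formal positive charge on N6. C1 is a vinylic carbon bearing one hydrogen, and it is doubly bonded to a carbon that holds an amino group and is also bonded to N6. N6 in turn bears a methylene group through a double bond and the methyl group C4 through a single bond. C1 and N6 are thus separated by one carbon atom, and the methyl group sits on the cationic nitrogen.

In the product `C=[N:6]/C(N)=[CH:1]\[CH3:4]` both formal charges are gone. The methyl carbon has changed its partner: C4-N6 breaks and C4-C1 forms, in the same step. The amino group, the methylene group and the carbon between C1 and N6 keep their neighbours throughout. The whole step is `[H]/[C-:1]=C(\N)[N+:6](=C)[CH3:4]>>C=[N:6]/C(N)=[CH:1]\[CH3:4]`.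

The saddle point and the minima on both sides of it were optimised at B3LYP-D3(BJ)/def2-SVP in the gas phase; each other level enters as a single point on those structures. Two questions are open. How high is the barrier to this methyl migration? And by how much does the answer differ among the levels applied to this one saddle point?

A convention is needed at this stage: barriers are counted from the minimum at the reactant end of the path; unless something else is named they are given in electronic energy, in the gas phase, at B3LYP-D3(BJ)/def2-SVP.

The shifts are taken in turn, starting with the level that keeps the basis set of the optimisation. In the calculation, going from B3LYP-D3(BJ)/def2-SVP to B3LYP/def2-SVP//B3LYP-D3(BJ)/def2-SVP, in electronic energy in the gas phase, moves the barrier, counted from the minimum at the reactant end of the path, by 0.1 kcal/mol, which counts as about the same. For the next level, going from B3LYP-D3(BJ)/def2-SVP to M06-2X/def2-TZVP//B3LYP-D3(BJ)/def2-SVP, in electronic energy in the gas phase, raises the barrier, counted from the minimum at the reactant end of the path, by 3.9 kcal/mol. For the remaining level, going from B3LYP-D3(BJ)/def2-SVP to ωB97M-V/def2-TZVP//B3LYP-D3(BJ)/def2-SVP, in electronic energy in the gas phase, raises the barrier, counted from the minimum at the reactant end of the path, by 2.8 kcal/mol.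

The barriers themselves are given in the same order. At the level of the optimisation, the migration has a barrier of 39.3 kcal/mol in electronic energy above the minimum at the reactant end of the path at B3LYP-D3(BJ)/def2-SVP in the gas phase. The single point next in line yields a barrier of 39.2 kcal/mol in electronic energy above the minimum at the reactant end of the path at B3LYP/def2-SVP//B3LYP-D3(BJ)/def2-SVP in the gas phase. Then comes a barrier of 43.2 kcal/mol in electronic energy above the minimum at the reactant end of the path at M06-2X/def2-TZVP//B3LYP-D3(BJ)/def2-SVP in the gas phase. The series closes with a barrier of 42.1 kcal/mol in electronic energy above the minimum at the reactant end of the path at ωB97M-V/def2-TZVP//B3LYP-D3(BJ)/def2-SVP in the gas phase.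

The reaction energies form a separate set. The computed value for the methyl shift is a -68.3 kcal/mol reaction energy in electronic energy between the minima at the two ends of the path at B3LYP-D3(BJ)/def2-SVP in the gas phase. The same structures give a -69.0 kcal/mol reaction energy in electronic energy between the minima at the two ends of the path at B3LYP/def2-SVP//B3LYP-D3(BJ)/def2-SVP in the gas phase. Next stands a -68.9 kcal/mol reaction energy in electronic energy between the minima at the two ends of the path at M06-2X/def2-TZVP//B3LYP-D3(BJ)/def2-SVP in the gas phase. The final entry is a -69.1 kcal/mol reaction energy in electronic energy between the minima at the two ends of the path at ωB97M-V/def2-TZVP//B3LYP-D3(BJ)/def2-SVP in the gas phase.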